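In the diene `N#C[C:9]([CH:1]=[CH2:8])=[CH2:5]` the cyano group sits on C9, an inner carbon of the four-carbon chain, while the ends C8 and C5 are unsubstituted methylene groups and C1 carries one hydrogen. In the alkene `COC(=O)[CH:4]=[CH2:7]` the methyl ester group sits on C4, and C7 is a plain methylene end. The product `COC(=O)[C@H:4]1[CH2:8][CH:1]=[C:9](C#N)[CH2:5][CH2:7]1` is a six-membered carbocycle. Reading it against the two starting molecules gives the changes. C8-C4 forms and C5-C7 forms. C8-C1, C9-C5 and C4-C7 each drop to a single bond, and C1-C9 rises to a double bond. The ester-bearing carbon C4 thus becomes attached to C8, the diene end remote from the cyano-bearing carbon, and C7 becomes attached to C5, the end next to it. At the saddle point the reacting atoms form a ring of six atoms, in the endo arrangement. How high does this saddle point lie above the two molecules, and by how much does the answer depend on the level chosen for the energy? A convention is needed before any value is quoted: energies are given in electronic energy at B3LYP-D3(BJ)/def2-SVP in the gas phase, unless something else is named, and a barrier is counted from the separated molecules. The saddle point and the minima on both sides were optimised at that level, and every other level is a single point on those structures. The geometry's own level yields an 8.7 kcal/mol barrier in electronic energy above the separated molecules at B3LYP-D3(BJ)/def2-SVP in the gas phase, with a reaction energy in electronic energy between the separate, relaxed molecules of the two sides at B3LYP-D3(BJ)/def2-SVP in the gas phase that comes to -49.1 kcal/mol. What part of this barrier belongs to the dispersion correction? With the correction left out, the result is a 19.2 kcal/mol barrier in electronic energy above the separated molecules at B3LYP/def2-SVP//B3LYP-D3(BJ)/def2-SVP in the gas phase; at B3LYP-D3(BJ)/def2-SVP, in electronic energy, the D3(BJ) dispersion term lowers the barrier, counted from the separated molecules, by 10.5 kcal/mol. The next level in the series has a 12.2 kcal/mol barrier in electronic energy above the separated molecules at M06-2X/def2-SVP//B3LYP-D3(BJ)/def2-SVP in the gas phase. For this pair of levels, in electronic energy in the gas phase, the change from B3LYP-D3(BJ)/def2-SVP to M06-2X/def2-SVP//B3LYP-D3(BJ)/def2-SVP raises the barrier, counted from the separated molecules, by 3.5 kcal/mol. Two range-separated levels remain. One of them gives a 13.3 kcal/mol barrier in electronic energy above the separated molecules at ωB97X-D/def2-SVP//B3LYP-D3(BJ)/def2-SVP in the gas phase, and in electronic energy in the gas phase, the change from B3LYP-D3(BJ)/def2-SVP to ωB97X-D/def2-SVP//B3LYP-D3(BJ)/def2-SVP raises the barrier, counted from the separated molecules, by 4.6 kcal/mol. The other comes out with a 12.8 kcal/mol barrier in electronic energy above the separated molecules at ωB97M-V/def2-SVP//B3LYP-D3(BJ)/def2-SVP in the gas phase, and in electronic energy in the gas phase, the change from B3LYP-D3(BJ)/def2-SVP to ωB97M-V/def2-SVP//B3LYP-D3(BJ)/def2-SVP raises the barrier, counted from the separated molecules, by 4.1 kcal/mol.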